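`C[C:2](C)=[S+:6][O-:4].O=[N+]([O-])c1ccc([C:7]#[CH:1])cc1>>C[C:2]1(C)[S:6][O:4][C:7](c2ccc([N+](=O)[O-])cc2)=[CH:1]1`

`C[C:2](C)=[S+:6][O-:4].FC(F)(F)c1ccc([C:7]#[CH:1])cc1>>C[C:2]1(C)[S:6][O:4][C:7](c2ccc(C(F)(F)F)cc2)=[CH:1]1`

Each of the two reactions drawn here, read from left to right, is a 1,3-dipolar cycloaddition of a sulfine (a thiocarbonyl oxide) to an alkyne.

The 4-nitrophenyl member and the 4-(trifluoromethyl)phenyl member share one partner, the sulfine, and one set of reacting atoms. In the sulfine, C2 carries two methyl groups and is double-bonded to S6, and S6 is bonded to O4; as drawn, S6 bears a formal positive charge and O4 a formal negative charge. The other partner in each member is an alkyne, with a carbon-carbon triple bond between C1, which carries a hydrogen atom, and C7, which carries a substituted phenyl ring. Two bonds form, C2-C1 and O4-C7. C2-S6 drops to a single bond, and C1-C7 is drawn as a double bond in the product. All atoms of both partners remain in the product, where S6 and O4 carry no formal charge. The one change between the members is the group on C7, an atom at one end of a new bond: a 4-nitrophenyl group in one member and a 4-(trifluoromethyl)phenyl group in the other. The phenyl ring is common to both, and the difference lies at the ring position opposite the point of attachment to C7, further off from the reacting atoms: a nitro group in one, a trifluoromethyl group in the other. Each product has a five-membered ring of C2, S6, O4, C7 and C1, with the two methyl groups on C2 and the substituted phenyl ring on C7.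

The zero of both barriers is the separated molecules; the kind of energy and the level stay the same throughout: electronic energy, at B3LYP-D3(BJ)/def2-SVP; no lower barrier is named where the two lie within 1.0 kcal/mol; the energies in both media rest on the geometries optimised in the gas phase.

The 4-nitrophenyl member's barrier stands at 11.9 kcal/mol and the 4-(trifluoromethyl)phenyl member's at 12.8 kcal/mol in the gas phase: 0.9 kcal/mol apart, and so too close to call.

For the 4-nitrophenyl member the barrier in a conductor-like polarizable continuum model of acetonitrile is 13.4 kcal/mol, for the 4-(trifluoromethyl)phenyl member it is 14.6 kcal/mol: the two lie 1.2 kcal/mol apart, and the 4-nitrophenyl member has the lower barrier.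

The 4-nitrophenyl member's barrier moves by +1.5 kcal/mol from the gas phase to the conductor-like model of acetonitrile, the 4-(trifluoromethyl)phenyl member's by +1.8 kcal/mol; taken as the 4-(trifluoromethyl)phenyl member's barrier less the 4-nitrophenyl member's, the gap is +0.9 kcal/mol in the gas phase and +1.2 kcal/mol in the conductor-like model of acetonitrile, a move of 0.3 kcal/mol.

Across 562 counted pairs of 457 reactions in this class, a single barrier moves by a median of 3.0 kcal/mol, the gap of a pair by a median of 0.4 kcal/mol, signs left aside; eight of ten gaps keep within 1.0 kcal/mol; among the 276 pairs with a called gap in the gas phase the order is the same in the conductor-like model of acetonitrile for 221, the other way round for 1 and too close to call for 54; this pair is among those counted.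

With a further pair of the class in view, the gap in the gas phase carries over to the conductor-like model of acetonitrile as it is, within 1.0 kcal/mol in eight cases of ten; the barriers themselves move at least twice as far: 3.0 kcal/mol in the median against 0.4 kcal/mol; the 1.0 kcal/mol comes from the spread of the gaps' moves and holds nothing of the error of the continuum model.

Here the gap moves by 0.3 kcal/mol and so lies within the 1.0 kcal/mol that eight of ten keep; the order of the two is too close to call in the gas phase and called in the conductor-like model of acetonitrile, with the 4-nitrophenyl member the lower.

How often such an estimate holds was counted on some computed cases of the class; for further cases it may hold less often.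

Outside that comparison, on the same geometries, the more reliable ωB97M-V/def2-TZVP gives gas-phase barriers of 22.8 kcal/mol for the 4-nitrophenyl member and 23.3 kcal/mol for the 4-(trifluoromethyl)phenyl member.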